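Look with me at what is on the board: `[CH2:6]=[N+:8]=[N-:3].CC(=O)N[C:4](C)=[CH2:2]>>CC(=O)N[C@:4]1(C)[N:3]=[N:8][CH2:6][CH2:2]1`. What sits on the reacting atoms? On the left you have two molecules. One is diazomethane, a chain of three atoms: C6, N8, N3. C6 is a methylene end and carries two hydrogens and nothing else. N8, in the middle, has a formal positive charge, and N3, at the other end, has a formal negative charge and no substituent at all. The second molecule is an alkene with two different ends. C2 is again a methylene end with two hydrogens. C4 carries two groups: a methyl group and the nitrogen of an acetamide group, and that nitrogen holds one hydrogen and the acetyl carbonyl. So the substituents of this alkene all stand on C4, and C2 has none.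

The step drawn here, read from left to right, is a 1,3-dipolar cycloaddition of a diazo compound to an alkene.

What changes, then? Follow the labels. Two bonds form: C6-C2 joins the methylene end of the diazo compound to the methylene end of the alkene, and N3-C4 joins the terminal nitrogen to the substituted alkene carbon. Notice how the labels pair up: carbon to carbon at one end, nitrogen to carbon at the other. Does any bond break? As drawn, none does. C6-N8 drops to a single bond, and C2-C4 drops to a single bond. Between N8 and N3 the drawing shows a double bond on both sides of the arrow, and the formal charges on those two atoms are gone from the product. At the saddle point the reacting atoms form a ring of five atoms.

What do you get on the right? A neutral product with a ring of five atoms, in the order C4, N3, N8, C6, C2, with a nitrogen-nitrogen double bond in it. C4 now has four neighbours, none of them hydrogen: the methyl group, the amide nitrogen, N3 and C2. The acetamide group and the methyl group stay where they were, on C4. C6 and C2 each keep their two hydrogens and now stand side by side as two methylene groups in the ring.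

Energies are electronic, at B3LYP-D3(BJ)/def2-SVP in the gas phase, counted from the complex of the two partners; how far a bond has come means the share made of its change in Wiberg bond order between the path's two ends. 20.1 kcal/mol is the barrier, -26.1 kcal/mol the reaction energy. The saddle point in numbers: C6-C2 2.19 Å (bond order 0.37) and N3-C4 2.38 Å (bond order 0.24). There the two forming bonds have come 31% of their way on the mean; in its class, 657 steps computed alike, the median is 34% and eight of ten lie between 27% and 39%: this step lies inside that span. These steps split at their median reaction energy, -23.3 kcal/mol: the more downhill half has its saddle points at a median of 32%, the other half at 37%: in this class the bonds have come less far at the saddle points of the more downhill steps; this step is of the more downhill half. Three classes computed alike, in the order of their median reaction energies, each with that median and with the median of how far the bonds have come at its saddle points: 258 steps of the kind a 1,3-dipolar cycloaddition of an azomethine ylide to an alkene: -43.0 kcal/mol, 27%; this step's own class, 657 steps: -23.3 kcal/mol, 34%; 409 steps of the kind a retro-hetero-Diels-Alder loss of carbon dioxide from a 3,6-dihydro-2-pyranone to a diene: -0.4 kcal/mol, 53%. Eight of ten or more of the steps of this step's class keep within 7 points of its median; allow for as much on a next step of the class; less far the more downhill that next step is. B3LYP-D3(BJ)/def2-SVP puts this step's reaction energy too high: on the same geometries ωB97M-V/def2-TZVP gives -34.7 kcal/mol. At ωB97M-V/def2-TZVP the median reaction energy for this step's class would be about -31 kcal/mol in place of -23.3 kcal/mol. At ωB97M-V/def2-TZVP the median reaction energy for the 1,3-dipolar cycloaddition of an azomethine ylide to an alkene would be about -52 kcal/mol in place of -43.0 kcal/mol.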